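Picture what the forecaster thought on first seeing `CN(N)[c:9]1[n:1][cH:5][cH:7][nH]1` beside `CN(N)[C:9]12[N:1]=[CH:5][CH:7]1N2`: the forecaster pictured a flat five-membered ring collapsing across its own width. Let us read the drawings ourselves. In the reactant, C9 carries the hydrazine-type substituent and lies between the two ring nitrogens, N1 on one side and the ring nitrogen that bears a hydrogen on the other. C7 is attached to that second nitrogen, and C5 links C7 to N1. What has to happen? The bond C9-C7 forms. With it a three-membered ring appears, made of C9, C7 and the nitrogen between them, and it shares the new bond with a four-membered ring made of C9, C7, C5 and N1. No bond of the drawing is cut.

How did the forecaster get from there to a barrier? The forecaster reasoned that the step should pay for giving up the cyclic conjugation of the reactant and for building two small fused rings. It reasoned that the pi system would lend the transition state hardly any stabilization. The forecaster thought the substituent on C9 should soften the climb somewhat. The barrier was therefore expected to be the cost of the reaction with something extra on top.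

And where on the path should the top lie? The forecaster argued that so unstable a product would pull the transition state toward itself, so that it should come late. The forecaster inferred that C9-C7 should then be already contracted from its separation in the reactant, and that it should stand somewhat above an ordinary single bond.

Now to the calculation, and geometry comes before energy. You want to know how the atoms move at the top, and the calculation gives a single imaginary frequency of 661i cm-1; the path runs in one stage. How close have the two carbons come? The calculation gives C9-C7 measuring 1.72 Å at the transition state, to be set beside C9-C7 measuring 1.49 Å at the product end of the path.

A length tells you where the atoms are; for the state of the bonding you need a convention: charges are IAO charges and bond orders are Wiberg bond orders in the IAO basis, at B3LYP-D3(BJ)/def2-SVP. With that in hand, the calculation finds a C9-C7 bond order of 0.53 at the transition state, and C9-C7 stands at 54% of its change in bond order. Around the four-membered ring it finds a C7-C5 bond order of 1.19, a C5-N1 bond order of 1.62 and a C9-N1 bond order of 0.98. What about the charges on the two carbons that join? For C7 you go from C7 with a charge of -0.15 e at the reactant end of the path to C7 with a charge of -0.29 e at the transition state. For C9 you go from C9 with a charge of 0.29 e at the reactant end of the path to C9 with a charge of 0.42 e at the transition state.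

Only now do we need energies, and again a convention is due: the level is ωB97M-V/def2-TZVP//B3LYP-D3(BJ)/def2-SVP in the gas phase and the energies are given in electronic energy, unless something else is named; a barrier is counted from the minimum at the reactant end of the path. How high is the climb? The calculation gives a barrier of 90.2 kcal/mol in electronic energy above the minimum at the reactant end of the path at ωB97M-V/def2-TZVP//B3LYP-D3(BJ)/def2-SVP in the gas phase. Across the whole step it gives a reaction energy of 80.9 kcal/mol in electronic energy between the minima at the two ends of the path at ωB97M-V/def2-TZVP//B3LYP-D3(BJ)/def2-SVP in the gas phase.

That leaves the verdicts, item by item. On the barrier: the blind forecast of 78.0 kcal/mol for the barrier in electronic energy above the minimum at the reactant end of the path at ωB97M-V/def2-TZVP//B3LYP-D3(BJ)/def2-SVP in the gas phase came out 12.2 kcal/mol too low. On the new bond: the blind forecast of 1.95 Å for C9-C7 at the transition state came out 0.23 Å too long. On the place of the top along the path: the blind forecast that the transition state would be late does not hold: this is a central transition state.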